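The question is which bonds change in the step `C[c:3]1[n:2][n:5][cH:4][n:9][n:11]1.C[Si](C)(C)C[C:1]#[CH:8]>>C[Si](C)(C)C[C:1]1=[CH:8][C@@H:4]2[N:5]=[N:2][C@@:3]1(C)[N:11]=[N:9]2`, how high its barrier is, and what that allows for a next step of its class. In the six-membered ring of `C[c:3]1[n:2][n:5][cH:4][n:9][n:11]1`, four nitrogens and two carbons, C3 bears the methyl group and stands between N2 and N11, while C4 bears a hydrogen and stands between N5 and N9. In `[CH:8]#[C:1]C[Si](C)(C)C`, the alkyne carbon C1 bears a methylene group that carries the trimethylsilyl group, and the alkyne carbon C8 bears a hydrogen. The step drawn here, read from left to right, is a Diels-Alder reaction of an azine with an alkyne. Two bonds form: C3-C1 and C4-C8. The C1-C8 triple bond drops to a double bond. C3-N2, C3-N11, N5-C4 and N9-C4 each drop to a single bond, and N2-N5 and N11-N9 each rise to a double bond. What is new in `C[Si](C)(C)C[C:1]1=[CH:8][C@H:4]2[N:9]=[N:11][C@:3]1(C)[N:2]=[N:5]2` is a bicyclic skeleton: three two-atom bridges, C1-C8, N2-N5 and N11-N9, link the bridgeheads C3 and C4, and each bridgehead now has four single bonds.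

Electronic energies in the gas phase, barriers from the separated molecules; both levels on geometries from B3LYP-D3(BJ)/def2-SVP. At B3LYP-D3(BJ)/def2-SVP this step's barrier is 13.2 kcal/mol, at ωB97M-V/def2-TZVP 18.7 kcal/mol: a move by +5.5 kcal/mol. Among the 182 steps of its class computed alike the median move is +4.5 kcal/mol; between +3.6 kcal/mol and +5.9 kcal/mol lie eight of ten: this step lies inside that span. The ωB97M-V/def2-TZVP barrier of a next step computed alike is estimated from its B3LYP-D3(BJ)/def2-SVP barrier by adding the class's median, and 1.4 kcal/mol is the allowance: among the steps counted the allowance covered eight of ten or more. Taken as it is, this step's barrier at B3LYP-D3(BJ)/def2-SVP misses the one at ωB97M-V/def2-TZVP by 5.5 kcal/mol; with the median added it reads 17.7 kcal/mol and misses by 1.0 kcal/mol: within the allowance. This step is one of the 182 steps counted.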